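I start from the bonds in `C[C:2](C)=[N+:9](C(F)F)[B-:5](F)(F)[CH2:3][CH:1]=[CH2:4]>>C[C:2](C)([CH2:4][CH:1]=[CH2:3])[N:9](C(F)F)[B:5](F)F`: C4-C2 forms and C3-B5 breaks. C2 is bonded to N9, and N9 is bonded to B5. The ring of the step runs through C4, C1, C3, B5, N9 and C2.

Now the change. One reactant is `[CH2:4]=[CH:1][CH2:3][B-:5](F)(F)[N+:9](=[C:2](C)C)C(F)F`, with a difluoromethyl group on N9. The other is `[CH2:4]=[CH:1][CH2:3][B-:5](F)(F)[N+:9](=[C:2](C)C)C1CC1`, with a cyclopropyl group on N9. Nothing else differs. N9 keeps its neighbours. The group therefore stands one atom away from C2, which takes on the new bond, and one atom away from B5, which gives up the old one.

I write down what is open. How high is the barrier in each member? How far have C4-C2 and C3-B5 come at each saddle point? How evenly do they change? Where does the step end?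

The barrier comes first. Unless the sentence names something else, read every energy as electronic energy at ωB97M-V/def2-TZVP on geometries from B3LYP-D3(BJ)/def2-SVP in the gas phase and every barrier as measured from the reactant at its lowest located minimum. For this pair, from the cyclopropyl member to the difluoromethyl member the barrier in electronic energy above the reactant at its lowest located minimum at ωB97M-V/def2-TZVP//B3LYP-D3(BJ)/def2-SVP in the gas phase goes down by 4.4 kcal/mol, from 13.6 kcal/mol to 9.2 kcal/mol.

Now I look at each saddle point. C4-C2 ends on C2, bonded to N9. I ask about that bond, then about C3-B5, which ends on B5, also bonded to N9. How far have they come? Charges are IAO charges and bond orders are Wiberg bond orders in the IAO basis, at B3LYP-D3(BJ)/def2-SVP. As a pair, the mean share of their change in bond order that the two forming and breaking bonds have made at the transition state of the cyclopropyl member, 42%, is larger than that at the transition state of the difluoromethyl member, 35%. On where each saddle point sits, the transition state of the cyclopropyl member is central and the transition state of the difluoromethyl member is early.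

How evenly do the two bonds change? The synchronicity at the transition state of the cyclopropyl member, 0.87, is larger than that at the transition state of the difluoromethyl member, 0.81.

I move to the charges on the reacting atoms. The two members are about the same in the charge on C4, the charge on C3 and the charge on B5, all at the transition state. At C2, the calculation has 0.20 e on C2 at the transition state of the cyclopropyl member beside 0.22 e on C2 at the transition state of the difluoromethyl member.

Where does the step end? The reaction energy in electronic energy between the reactant and the product, each at its lowest located minimum at ωB97M-V/def2-TZVP//B3LYP-D3(BJ)/def2-SVP in the gas phase for the difluoromethyl member, -22.5 kcal/mol, is lower than that for the cyclopropyl member, -16.5 kcal/mol.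

One question remains: what do the barriers look like at the level of the geometries? The barrier in electronic energy above the reactant at its lowest located minimum at B3LYP-D3(BJ)/def2-SVP in the gas phase for the cyclopropyl member, 10.0 kcal/mol, is higher than that for the difluoromethyl member, 5.8 kcal/mol.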